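Notes on this step, for later. Groups first, as drawn in `CC(C)[C:5]#[N+:4][CH2-:8].CN(C)[C:6]#[N:7]>>CC(C)[C:5]1=[N:4][CH2:8][N:7]=[C:6]1N(C)C`. An isopropyl group sits on C5, and C5 is triple-bonded to N4, which carries the plus charge and holds the methylene end C8 with the minus charge. In the other partner a dimethylamino group sits on C6, and C6 is triple-bonded to the end nitrogen N7, which bears nothing else.

Reading across to the right side, a new bond C5-C6 forms and a new bond C8-N7 closes. C5-N4 and C6-N7, both triple on the left, stand double on the right. The product as drawn is a five-membered ring, with the isopropyl group and the dimethylamino group on neighbouring ring carbons.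

The step drawn here, read from left to right, is a 1,3-dipolar cycloaddition of a nitrile ylide to a cyano group.

What I want from this one is how the barrier of this single saddle point reads at each level. The saddle point and the minima on both sides were optimised at B3LYP-D3(BJ)/def2-SVP, and each further level is a single point on those geometries. So the open questions are these. How high is the barrier at the level of the geometry? What does each single point give for it? How large is the reaction energy each time? And how far, and in which direction, does each barrier lie from the one at the geometry's level?

Convention for these notes: here the level is B3LYP-D3(BJ)/def2-SVP in the gas phase, energies are told in electronic energy and a barrier is measured from the separated molecules, save where something else is named.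

I go one name after another, keeping the two levels whose names begin with omega for the end. The calculation starts with a barrier that comes to 5.3 kcal/mol in electronic energy above the separated molecules at B3LYP-D3(BJ)/def2-SVP in the gas phase. The first single point returns a barrier that comes to 10.6 kcal/mol in electronic energy above the separated molecules at B3LYP/6-31G(d)//B3LYP-D3(BJ)/def2-SVP in the gas phase. The second comes out with a barrier that comes to 5.9 kcal/mol in electronic energy above the separated molecules at PBE0-D3(BJ)/def2-TZVP//B3LYP-D3(BJ)/def2-SVP in the gas phase. The third gives a barrier that comes to 5.2 kcal/mol in electronic energy above the separated molecules at M06-2X/6-31G(d)//B3LYP-D3(BJ)/def2-SVP in the gas phase. The fourth brings a barrier that comes to 7.9 kcal/mol in electronic energy above the separated molecules at ωB97X-D/6-311+G(d,p)//B3LYP-D3(BJ)/def2-SVP in the gas phase. The fifth closes the series with a barrier that comes to 7.3 kcal/mol in electronic energy above the separated molecules at ωB97M-V/def2-TZVP//B3LYP-D3(BJ)/def2-SVP in the gas phase.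

Now the other end of the path, the ring product against the two starting molecules, in the same sequence. The optimised structures themselves yield a reaction energy of -68.8 kcal/mol in electronic energy between the separate, relaxed molecules of the two sides at B3LYP-D3(BJ)/def2-SVP in the gas phase. The first single point has a reaction energy of -63.5 kcal/mol in electronic energy between the separate, relaxed molecules of the two sides at B3LYP/6-31G(d)//B3LYP-D3(BJ)/def2-SVP in the gas phase. The second has a reaction energy of -74.7 kcal/mol in electronic energy between the separate, relaxed molecules of the two sides at PBE0-D3(BJ)/def2-TZVP//B3LYP-D3(BJ)/def2-SVP in the gas phase. For the third, the computed value is a reaction energy of -75.6 kcal/mol in electronic energy between the separate, relaxed molecules of the two sides at M06-2X/6-31G(d)//B3LYP-D3(BJ)/def2-SVP in the gas phase. The fourth stands at a reaction energy of -72.6 kcal/mol in electronic energy between the separate, relaxed molecules of the two sides at ωB97X-D/6-311+G(d,p)//B3LYP-D3(BJ)/def2-SVP in the gas phase. The fifth stands at a reaction energy of -72.4 kcal/mol in electronic energy between the separate, relaxed molecules of the two sides at ωB97M-V/def2-TZVP//B3LYP-D3(BJ)/def2-SVP in the gas phase.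

Last come the shifts of the barrier, each one against the geometry's own level, with the single points in the same sequence. For the first single point, with B3LYP-D3(BJ)/def2-SVP as the reference, B3LYP/6-31G(d)//B3LYP-D3(BJ)/def2-SVP gives a barrier, counted from the separated molecules, that is 5.3 kcal/mol higher, in electronic energy in the gas phase. Then for the second, with B3LYP-D3(BJ)/def2-SVP as the reference, PBE0-D3(BJ)/def2-TZVP//B3LYP-D3(BJ)/def2-SVP moves the barrier, counted from the separated molecules, by no more than 0.6 kcal/mol, in electronic energy in the gas phase: the two values count as about the same. For the third, with B3LYP-D3(BJ)/def2-SVP as the reference, M06-2X/6-31G(d)//B3LYP-D3(BJ)/def2-SVP moves the barrier, counted from the separated molecules, by no more than 0.1 kcal/mol, in electronic energy in the gas phase: the two values count as about the same. Turning to the fourth, with B3LYP-D3(BJ)/def2-SVP as the reference, ωB97X-D/6-311+G(d,p)//B3LYP-D3(BJ)/def2-SVP gives a barrier, counted from the separated molecules, that is 2.6 kcal/mol higher, in electronic energy in the gas phase. And for the fifth, with B3LYP-D3(BJ)/def2-SVP as the reference, ωB97M-V/def2-TZVP//B3LYP-D3(BJ)/def2-SVP gives a barrier, counted from the separated molecules, that is 2.0 kcal/mol higher, in electronic energy in the gas phase.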